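What barrier, what lengths of the two forming bonds and what kind of transition state belong to the step `CC(=O)[C:4]#[N+:3][N-:9]C.CN(C)C(=O)[C:2]#[CH:6]>>CC(=O)[c:4]1[n:3][n:9](C)[cH:6][c:2]1C(=O)N(C)C`?

On seeing the structures the forecaster thought that both new bonds would form in one transition state. The step drawn here, read from left to right, is a 1,3-dipolar cycloaddition of a nitrile imine to an alkyne. Partner A is `C[N-:9][N+:3]#[C:4]C(C)=O`, which bears N3, C4 and N9, and partner B is `[CH:6]#[C:2]C(=O)N(C)C`, which bears C2 and C6. As drawn, C4 and N3 are joined by a triple bond. N3 carries the positive formal charge and N9 the negative one. C4 bears the acetyl group and N9 the methyl group. In partner B, C2 and C6 are joined by a triple bond, C2 bears the dimethylamide group and C6 bears a hydrogen. The bonds that form are C4-C2 and N9-C6, and the product ring holds the five atoms C4, N3, N9, C6 and C2.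

The forecaster reasoned that the acetyl group would draw electron density out of partner A and that the dimethylamide group would draw it out of partner B. That should make an electron-poor pair. The forecaster argued that such a pair should have a weakened main frontier interaction and that this should push the barrier upward. The forecaster assumed that the climb would start from a complex of the two partners.

The lengths were expected to differ at the two ends. The forecaster reasoned that the acetyl and amide groups would press on each other at the C4-C2 end, so that this distance should stay long at the transition state. The N9-C6 end should be freer, since N9 would approach the bare terminal carbon C6. The forecaster judged that C6 should be the more electrophilic alkyne carbon, and that N9-C6 should be the shorter of the two distances.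

The forecaster reasoned that forming a pyrazole would make the step strongly downhill. The forecaster concluded that such a step should have an early transition state, with both forming bonds still distant from their final lengths.

Now to the computed path. The level is ωB97M-V/def2-TZVP//B3LYP-D3(BJ)/def2-SVP in the gas phase, the energies are given in electronic energy and a barrier is counted from the complex of the two partners, unless something else is named. Between the two ends of the step lies a -108.2 kcal/mol reaction energy in electronic energy between the minima at the two ends of the path at ωB97M-V/def2-TZVP//B3LYP-D3(BJ)/def2-SVP in the gas phase. On the question of the climb, the calculation gives a barrier that comes to 12.4 kcal/mol in electronic energy above the complex of the two partners at ωB97M-V/def2-TZVP//B3LYP-D3(BJ)/def2-SVP in the gas phase. The blind forecast of 13.0 kcal/mol for the barrier in electronic energy above the complex of the two partners at ωB97M-V/def2-TZVP//B3LYP-D3(BJ)/def2-SVP in the gas phase turned out 0.6 kcal/mol too high, which counts as a hit.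

Each partner has to change shape to reach the saddle point, and the electronic distortion energy of partner A at B3LYP-D3(BJ)/def2-SVP in the gas phase, 11.7 kcal/mol, is larger than that of partner B, 4.9 kcal/mol. Against this cost stands an electronic interaction energy of -17.4 kcal/mol between the two distorted partners at the transition state at B3LYP-D3(BJ)/def2-SVP in the gas phase.

Turn now to the forming bonds. The optimised structure has a C4-C2 distance of 2.33 Å at the transition state. The forecast of 2.40 Å for C4-C2 turned out 0.07 Å too long, which counts as a hit. At the nitrogen end of the ring, the same structure has an N9-C6 distance of 2.36 Å. The forecast of 2.20 Å for N9-C6 turned out 0.16 Å too short. The finished ring has a C4-C2 distance of 1.43 Å at the product end of the path and an N9-C6 distance of 1.36 Å.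

How far along do the bonds stand at the saddle point? Charges are IAO charges and bond orders are Wiberg bond orders in the IAO basis, at B3LYP-D3(BJ)/def2-SVP. The two forming bonds appear as C4-C2 with a bond order of 0.20 at the transition state and N9-C6 with a bond order of 0.21. The bonds already present in the partners appear as N3-N9 with a bond order of 1.49, C4-N3 with a bond order of 2.04 and C2-C6 with a bond order of 2.60. On average the two forming bonds stand at 16% of their change in bond order, and at the transition state, N9-C6 and C4-C2 are about equally far along. The blind forecast that the transition state would be early holds: the saddle point is early.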